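To name the bonds that have to be made and broken, by their atom labels, take the step as drawn: `CC(=O)N(C)[C@@H:2](C)[C:3](=O)[CH:6]=[N+:9]=[N-:8]>>CC(=O)N(C)[C@@H:2](C)[CH:6]=[C:3]=O.[N:9]#[N:8]`. As drawn, from left to right, this step is a Wolff rearrangement.

The left side holds one molecule, a diazo ketone. Its carbonyl carbon, C3, carries the carbonyl oxygen and is bonded on one side to C2 and on the other to C6. C6 carries one hydrogen and the diazo group, with N9 attached to C6 and N8 at the terminal position. N9 is drawn with a positive formal charge and N8 with a negative one. C2 is a stereocentre: it bears one hydrogen, a methyl group and the nitrogen of an amide, and that nitrogen carries a methyl group and an acetyl group.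

One bond forms: C2-C6. Two bonds break: C2-C3 and C6-N9. So C2 leaves C3 and ends up on C6, and it takes its hydrogen, its methyl group and the amide nitrogen along. The amide group is drawn the same on both sides, and none of its bonds stands among those that change. Two further bonds stay in place and change their drawn order: C3-C6 rises to a double bond, and N9-N8 becomes a triple bond.

The right side holds two molecules, a ketene and a molecule of nitrogen, and neither is drawn with a formal charge. In the ketene, C6 bears its hydrogen, C2 and the double bond to C3, and C3 bears just that double bond and its oxygen.

Counted from the reactant at its lowest located minimum: electronic energies, gas phase, geometries from B3LYP-D3(BJ)/def2-SVP throughout. From B3LYP/def2-SVP to B3LYP-D3(BJ)/def2-SVP this step's barrier goes from 44.2 kcal/mol to 44.3 kcal/mol: by +0.1 kcal/mol. That move has a median of 0.0 kcal/mol in its class (104 steps computed alike) and runs from -0.7 kcal/mol to +0.7 kcal/mol in eight of ten: this step lies inside that span. Between B3LYP/def2-SVP and B3LYP-D3(BJ)/def2-SVP the class's median move is small, 0.0 kcal/mol: on a next step of this class computed alike it is the allowance that counts: 0.7 kcal/mol around the barrier at B3LYP/def2-SVP with the median added, as in eight of ten or more of these steps. For this step too the sum came within the allowance: 44.2 kcal/mol, 0.1 kcal/mol from its barrier at B3LYP-D3(BJ)/def2-SVP; with nothing added the two barriers lie 0.1 kcal/mol apart; this step is itself among the 104 steps counted. On the same geometries the more reliable ωB97M-V/def2-TZVP gives this step a barrier of 37.0 kcal/mol.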